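Two bonds have to be made in `Fc1ccc([N:7]=[N+:6]=[N-:1])cc1.CS(=O)(=O)/[CH:3]=[CH:5]/C>>CS(=O)(=O)[C@@H:3]1[N:1]=[N:6][N:7](c2ccc(F)cc2)[C@H:5]1C`: N7-C5 and N1-C3. N7 is the azide nitrogen that carries the fluorinated aryl ring, and N1 is the terminal nitrogen at the other end of the chain. C5 bears the methyl group and C3 bears the methylsulfonyl group. The aryl-bearing nitrogen therefore ends up on the methyl-bearing carbon, and the terminal nitrogen on the sulfonyl-bearing carbon. N7-N6 drops to a single bond, and C5-C3 drops to a single bond. N6, the central nitrogen, links N7 and N1 on both sides of the arrow, and the product holds a ring of five atoms.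

The step drawn here, read from left to right, is a 1,3-dipolar cycloaddition of an azide to an alkene.

How high is the saddle point between these two ends? One saddle point can carry several numbers, all of them correct, each tied to the way its energy is counted. The first task is to fix one of them. What follows is electronic energy at ωB97M-V/def2-TZVP on geometries from B3LYP-D3(BJ)/def2-SVP in the gas phase, with each barrier counted from the separated molecules, wherever nothing else is named. The step has to pass a barrier of 16.5 kcal/mol at ωB97M-V/def2-TZVP//B3LYP-D3(BJ)/def2-SVP in the gas phase, in electronic energy, above the separated molecules.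

Now keep the structures fixed and change only the method: what becomes of that number? Level after level on the same structures (the saddle point and the minima on both sides, from B3LYP-D3(BJ)/def2-SVP), the barrier in electronic energy above the separated molecules in the gas phase reads 9.4 kcal/mol at B3LYP-D3(BJ)/def2-SVP, 19.2 kcal/mol at B3LYP/6-31G(d), 8.9 kcal/mol at B3LYP-D3(BJ)/6-31G(d), 14.7 kcal/mol at PBE0-D3(BJ)/def2-TZVP and 16.5 kcal/mol at ωB97M-V/def2-TZVP.

How far does each of these sit from the values of the method that supplied the structures? Three comparisons settle this. In the first, with B3LYP-D3(BJ)/def2-SVP as the reference, B3LYP/6-31G(d)//B3LYP-D3(BJ)/def2-SVP gives a barrier, counted from the separated molecules, that is 9.8 kcal/mol higher, in electronic energy in the gas phase. In the second, with B3LYP-D3(BJ)/def2-SVP as the reference, B3LYP-D3(BJ)/6-31G(d)//B3LYP-D3(BJ)/def2-SVP moves the barrier, counted from the separated molecules, by no more than 0.5 kcal/mol, in electronic energy in the gas phase: the two values count as about the same. In the third, with B3LYP-D3(BJ)/def2-SVP as the reference, PBE0-D3(BJ)/def2-TZVP//B3LYP-D3(BJ)/def2-SVP gives a barrier, counted from the separated molecules, that is 5.3 kcal/mol higher, in electronic energy in the gas phase.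

One question remains: where does the step lead, once the ring has closed?

The step has a -18.9 kcal/mol reaction energy at B3LYP-D3(BJ)/def2-SVP in the gas phase, in electronic energy, between the minima at the two ends of the path.

The path shows a -23.1 kcal/mol reaction energy at ωB97M-V/def2-TZVP//B3LYP-D3(BJ)/def2-SVP in the gas phase, in electronic energy, between the minima at the two ends of the path.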